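How does the step `COc1ccc([C:6]2=[CH:1][CH2:3][C:2](=[O:9])[C@@H:5]2C)cc1>>COc1ccc(/[C:6]([CH:1]=[CH2:3])=[CH:5]/C)cc1.[C-:2]#[O+:9]` run bond by bond, and how much does its barrier depend on the calculation used?

Two bonds have to break, C3-C2 and C5-C2, the two ring bonds at the carbonyl carbon, and no bond between previously separate atoms has to be made. As drawn, from left to right, this step is a cheletropic loss of carbon monoxide from a cyclic ketone to a diene.

Take the reactant atom by atom. Its five-membered ring runs C6, C1, C3, C2, C5 and back to C6. C2 is the carbonyl carbon, with O9 as its oxygen. C3 is a methylene carbon lying between C2 and C1. C5 is a stereocentre and bears one hydrogen and a methyl group. C6 bears a phenyl ring with a methoxy group para to it. C6 also shares the ring's one carbon-carbon double bond, C1-C6, with C1, which bears one hydrogen.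

Now the changes. C3-C2 breaks and C5-C2 breaks in the same step, as drawn. C2 and O9 leave the ring as carbon monoxide, in which C2-O9 rises to a triple bond. The ring is gone, and the organic product is an open-chain diene. In it C3-C1 rises to a double bond, C6-C5 rises to a double bond, and C1-C6 drops to a single bond. C3 is now a methylene end, C5 keeps its hydrogen and methyl group, and C6 keeps its phenyl ring. Every hydrogen stays on the carbon where it started.

Gas phase, electronic energies, barriers from the reactant at its lowest located minimum; the geometries come from B3LYP-D3(BJ)/def2-SVP. At M06-2X/def2-TZVP this step's barrier is 58.6 kcal/mol, at ωB97M-V/def2-TZVP 60.8 kcal/mol: a move by +2.2 kcal/mol. For that change the class's median is +2.4 kcal/mol over 378 steps computed alike; eight of ten lie between +2.0 kcal/mol and +2.7 kcal/mol; this step lies inside that span. Add the class's median to a barrier at M06-2X/def2-TZVP: in eight of ten or more of these steps the sum lay within 0.4 kcal/mol of the barrier at ωB97M-V/def2-TZVP; on a next step of the class allow for as much. Held against this step: the sum, 61.0 kcal/mol, lies 0.2 kcal/mol from the barrier at ωB97M-V/def2-TZVP, 60.8 kcal/mol: inside the allowance.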